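One ring, two exits. I take `COC[C:8]1=[CH:9][C@H:2](c2ccccc2)[N:5]=[N:6][CH2:1]1` as the common start, and the one thing that differs between the paths is the geometry of a single double bond in the product. On the Z-alkene path the product is `C=C(/C=C\c1ccccc1)COC`. On the E-alkene path it is `C=C(/C=C/c1ccccc1)COC`. Each path also gives `N#N`.

I read the ring atom by atom. It has six members: C1, N6, N5, C2, C9 and C8. C1 is a methylene carbon, bonded to N6 and C8. N5 and N6 are joined by a double bond. C2 carries the phenyl group and one hydrogen, and it is a stereocentre. C8 carries the methoxymethyl group and is double-bonded to C9.

Now the bond changes, which I write down one by one. C2-N5 breaks. C1-N6 breaks. N6-N5 rises to a triple bond. C2-C9 rises to a double bond. C8-C1 rises to a double bond. C9-C8 drops to a single bond. No new pair of atoms becomes bonded. The list is the same on both paths, and the paths go by their names alone, Z-alkene and E-alkene.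

I check what the product chain looks like. It runs C1, C8, C9, C2, and then the phenyl group. C1 is now a methylene end. The methoxymethyl group stays on C8. C2 is a stereocentre in the ring and is none in either product. In the Z-alkene product the phenyl group and C8 lie on the same side of C2-C9. In the E-alkene product they lie on opposite sides.

That leaves my questions open. How long are C2-N5 and C1-N6 at each transition state? How high is each barrier above the shared ring? Where do the two transition states differ?

A word on terms: by bond order is meant the Wiberg bond order in the IAO basis, by charge the IAO charge, at B3LYP-D3(BJ)/def2-SVP.

I take the Z-alkene path now and follow its two breaking bonds up to the transition state. What do the two lengths come to? C1-N6 at the Z-alkene transition state, 1.73 Å, is shorter than C2-N5, 1.93 Å. I note both lengths and move on.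

The E-alkene path has the same two breaking bonds, and I ask the same question. C2-N5 at the E-alkene transition state, 1.89 Å, is longer than C1-N6, 1.70 Å.

Now the energies. Both paths start from the same ring, and I want the height of each barrier. For everything on energy, what follows is electronic energy at ωB97M-V/def2-TZVP on geometries from B3LYP-D3(BJ)/def2-SVP in the gas phase wherever nothing else is named, with each barrier counted from the reactant at its lowest located minimum. Setting the two paths side by side, going from the E-alkene path to the Z-alkene path raises the barrier in electronic energy above the reactant at its lowest located minimum at ωB97M-V/def2-TZVP//B3LYP-D3(BJ)/def2-SVP in the gas phase by 3.9 kcal/mol, from 10.6 kcal/mol to 14.5 kcal/mol. Of the two, the E-alkene path is favoured over the Z-alkene path, of the paths computed.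

What sets the two transition states apart? I go one question at a time. Where do they stand along the path? The transition state is early in both paths. How does C2-N5 compare across the two paths? C2-N5 at the E-alkene transition state, 1.89 Å, is shorter than that bond at the Z-alkene transition state, 1.93 Å. And the charges on the four atoms of the breaking bonds? The two paths are about the same in the charge on C2, the charge on C1, the charge on N6 and the charge on N5, all at the transition state.

I turn to the far side of the reaction. The two dienes carry the same atoms and differ in the geometry about C2-C9. What do the two reaction energies come to? The reaction energy in electronic energy between the separate, relaxed molecules of the two sides at ωB97M-V/def2-TZVP//B3LYP-D3(BJ)/def2-SVP in the gas phase on the E-alkene path, -38.9 kcal/mol, is lower than that on the Z-alkene path, -33.9 kcal/mol.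

A last look at the two barriers, now from the method that built the geometries. The barrier in electronic energy above the reactant at its lowest located minimum at B3LYP-D3(BJ)/def2-SVP in the gas phase on the Z-alkene path, 8.9 kcal/mol, is higher than that on the E-alkene path, 6.1 kcal/mol.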